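The one bond that has to be made in `CO[C:1](=[CH2:8])[N-:5][N+:2]#[C:4]C>>CO[C:1]1=[N:5][N:2]=[C:4](C)[CH2:8]1` is C4-C8, and the drawing shows no bond breaking outright. Around that new bond, C1-C8 drops to a single bond and N5-C1 rises to a double bond. C4-N2, drawn triple on the left, stands double on the right. The methoxy group stays on C1 and the methyl group stays on C4. The formal charges on N5 and N2 disappear. The product `COC1=NN=C(C)C1` is a five-membered ring.

As drawn, from left to right, this step is a 1,5-electrocyclisation of an N-vinyl nitrile imine.

How high is the climb to the saddle point of this step, and what does the word barrier mean here? Which kind of energy is quoted, and from which zero is it counted? The level is ωB97M-V/def2-TZVP//B3LYP-D3(BJ)/def2-SVP in the gas phase and the energies are given in electronic energy, unless something else is named; a barrier is counted from the reactant at its lowest located minimum. On that footing the step has a 13.0 kcal/mol barrier in electronic energy above the reactant at its lowest located minimum at ωB97M-V/def2-TZVP//B3LYP-D3(BJ)/def2-SVP in the gas phase.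

With zero-point energy the step has a 12.2 kcal/mol barrier in electronic energy with zero-point energy above the reactant at its lowest located minimum at ωB97M-V/def2-TZVP//B3LYP-D3(BJ)/def2-SVP in the gas phase. As for the shift itself, going from electronic energy to electronic energy with zero-point energy at B3LYP-D3(BJ)/def2-SVP in the gas phase moves the barrier, counted from the reactant at its lowest located minimum, by 0.8 kcal/mol, which counts as about the same.

Thermal terms enter with the next kind of energy. The enthalpy of activation is the difference in enthalpy between the saddle point and the starting structure, the electronic energy difference corrected for vibrational, thermal and pressure-volume contributions. Here the step has an 11.7 kcal/mol barrier in enthalpy above the reactant at its lowest located minimum at ωB97M-V/def2-TZVP//B3LYP-D3(BJ)/def2-SVP in the gas phase. For the same change of kind, going from electronic energy to enthalpy at B3LYP-D3(BJ)/def2-SVP in the gas phase lowers the barrier, counted from the reactant at its lowest located minimum, by 1.3 kcal/mol.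

The free energy comes next, and the step has a 13.1 kcal/mol barrier in free energy (harmonic, 1 atm) above the reactant at its lowest located minimum at ωB97M-V/def2-TZVP//B3LYP-D3(BJ)/def2-SVP in the gas phase. In terms of the shift, going from electronic energy to free energy (harmonic, 1 atm) at B3LYP-D3(BJ)/def2-SVP in the gas phase moves the barrier, counted from the reactant at its lowest located minimum, by 0.1 kcal/mol, which counts as about the same. What of the low modes? Their treatment gives a 12.9 kcal/mol barrier in free energy (low modes after Grimme, 1 atm) above the reactant at its lowest located minimum at ωB97M-V/def2-TZVP//B3LYP-D3(BJ)/def2-SVP in the gas phase. And the standard state? The harmonic route then gives a 13.1 kcal/mol barrier in free energy (harmonic, 1 M) above the reactant at its lowest located minimum at ωB97M-V/def2-TZVP//B3LYP-D3(BJ)/def2-SVP in the gas phase. The low-mode route there gives a 12.9 kcal/mol barrier in free energy (low modes after Grimme, 1 M) above the reactant at its lowest located minimum at ωB97M-V/def2-TZVP//B3LYP-D3(BJ)/def2-SVP in the gas phase.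

From where is the count made? Each of these numbers starts at the reactant at its lowest located minimum. The minimum at the reactant end of the path is a starting point of its own, and from it the step has an 11.7 kcal/mol barrier in electronic energy above the minimum at the reactant end of the path at ωB97M-V/def2-TZVP//B3LYP-D3(BJ)/def2-SVP in the gas phase.

Where does the step lead? The step ends with a reaction energy of -55.8 kcal/mol in electronic energy between the minima at the two ends of the path at ωB97M-V/def2-TZVP//B3LYP-D3(BJ)/def2-SVP in the gas phase. The same path shows a reaction energy of -45.0 kcal/mol in electronic energy between the minima at the two ends of the path at B3LYP-D3(BJ)/def2-SVP in the gas phase.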